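In `C/[N+:2]([CH2-:3])=[CH:1]/C.CS[C:5]#[C:4]C>>CS[C:5]1=[C:4](C)[CH2:3][N:2](C)[C@@H:1]1C`, two bonds have to be made, C1-C5 and C3-C4, each joining an end of one molecule to a carbon of the other, and none is broken outright. One molecule is a small three-atom dipole. Its central nitrogen N2 carries the positive charge and a methyl group. On one side of N2 stands C3, a methylene end with the negative charge; on the other stands C1, joined to N2 by a double bond and bearing one hydrogen and a methyl group. The other molecule is an alkyne with a triple bond between C4 and C5, a methyl group on C4 and a methylthio group, attached through sulfur, on C5. As the new bonds close, C1-N2 drops to a single bond and C4-C5 goes from triple to double. The product has a new five-membered ring of four carbons and one nitrogen, with one double bond in it. N2 is now a neutral nitrogen with three carbons on it, C3 a neutral methylene, C1 a saturated stereocentre, and C4 and C5 the two carbons of the ring's double bond.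

For this reaction's class there is a card (a summary in numbers, counted over reactions of one class), made from 33 reactions that we computed ourselves; as drawn, each is a 1,3-dipolar cycloaddition of an azomethine ylide to an alkyne; they all pair an azomethine ylide with ethyne or a disubstituted alkyne; where a reaction has more than one path, the card counts the one that takes the dipole in the form with the group on its substituted carbon end trans to its N-methyl group. All energies here are electronic, at ωB97M-V/def2-TZVP//B3LYP-D3(BJ)/def2-SVP in the gas phase, and a barrier is measured from the separated molecules. From -4.0 kcal/mol to 3.3 kcal/mol run the middle eight tenths of the card's barriers; the median of all is 1.2 kcal/mol. For a member left out, the estimate by the others' median lies 2.0 kcal/mol from its calculated barrier on the mean; it comes within two kcal/mol for 58% of the members. For this reaction, left out of the count, the card says 1.2 kcal/mol. The barrier that the calculation finds for this reaction is -0.4 kcal/mol. The minus sign means that the saddle point lies below the separated molecules, which first bind to a complex. This reaction's barrier falls inside the span of eight of ten of the card's barriers. At 1.6 kcal/mol too high, the estimate's miss is about as large as the card's mean error of 2.0 kcal/mol. The two forming bonds go by length on the card: the shorter of each reaction with the shorter ones, the longer with the longer; at the saddle point, the shorter forming bond (C3-C4 here) spans 2.28 Å to 2.46 Å over the card's middle eight tenths, is estimated at 2.37 Å and calculated at 2.43 Å; the longer forming bond (C1-C5 here) spans 2.49 Å to 2.73 Å over the card's middle eight tenths, is estimated at 2.56 Å and calculated at 2.57 Å.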